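Groups on and next to the reacting atoms, read straight off the drawn reaction: `Cl[C:2]([CH:5]=[C:9]=[O:7])=[O:10].C[C:4](c1ccccc1F)=[O:6]>>C[C@@:4]1(c2ccccc2F)[O:10][C:2](Cl)=[CH:5][C:9](=[O:7])[O:6]1`. The step drawn here, read from left to right, is a [4+2] cycloaddition of an alpha-oxoketene with a carbonyl compound to a 1,3-dioxin-4-one.

The ketene molecule, `[O:7]=[C:9]=[CH:5][C:2](=[O:10])Cl`, is a chain of three carbons. C2 at one end carries chlorine and a double bond to O10, which makes it an acid chloride carbon. C5 in the middle carries one hydrogen and is double-bonded to C9 at the other end. C9 is the ketene carbon, with its second double bond going to O7. The other molecule, `C[C:4](=[O:6])c1ccccc1F`, is a ketone: C4 holds a methyl group, a double bond to O6 and a benzene ring. That ring has fluorine on the carbon next to the one attached to C4. O6 carries nothing else.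

So the stretch O10, C2, C5, C9 has O10 and C9 at its ends, and the ketone carbonyl, C4 and O6, bridges them. Two bonds form: O10-C4 joins the acid chloride oxygen to the ketone carbon, and C9-O6 joins the ketene carbon to the ketone oxygen. As drawn, nothing breaks. O10-C2 drops to a single bond, C2-C5 rises to a double bond, C5-C9 drops to a single bond, and C4-O6 drops to a single bond.

The product has a new six-membered ring, running C4, O10, C2, C5, C9, O6. C4 now bears two ring oxygens beside its methyl and fluorophenyl groups, and it is a stereocentre, drawn as one configuration. C2 bears chlorine on the new double bond, and C9 bears O7 as a carbonyl oxygen.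

Barriers from the complex of the two partners, in electronic energy, in the gas phase, on geometries optimised at B3LYP-D3(BJ)/def2-SVP. From the separated molecules this step's barrier at M06-2X/def2-TZVP reads 5.8 kcal/mol; they first bind to a complex 5.6 kcal/mol below them, and from that complex the barriers here are counted. -0.7 kcal/mol: by so much this step's barrier moves from M06-2X/def2-TZVP, 11.4 kcal/mol, to ωB97M-V/def2-TZVP, 10.7 kcal/mol. In its class, 248 steps computed alike, the same change comes to -1.1 kcal/mol in the median and to between -1.5 kcal/mol and -0.7 kcal/mol in eight of ten: this step lies at the upper edge of that span. What to allow for on a next step of this class computed alike: 0.4 kcal/mol around the barrier at M06-2X/def2-TZVP with the class's median added, as in eight of ten or more of these steps. On this step itself 11.4 kcal/mol with the median added gives 10.3 kcal/mol, 0.4 kcal/mol from the 10.7 kcal/mol at ωB97M-V/def2-TZVP: within that allowance; taken as it is, the barrier at M06-2X/def2-TZVP misses that at ωB97M-V/def2-TZVP by 0.7 kcal/mol; this step is one of the 248 steps counted.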